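Start with the ether `CC12COC(C1)C2`, drawn with its labels as `CC12CC(C1)[O:7][CH2:9]2`. C9 is a methylene carbon. On one side it is bonded to the ring oxygen O7, on the other to the quaternary bridgehead carbon that carries the methyl group. Its remaining two places are taken by H9a and H9b. O7 in turn is tied to the other bridgehead, a carbon with one hydrogen, and two further methylene bridges link the two bridgeheads.

The step written as `CC12CC(C1)[O:7][CH2:9]2>>CC12CC(C1)[O+:7]=[C-:9]2.[H][H]` takes both hydrogens away from this one carbon. C9-H9a breaks and C9-H9b breaks, while H9a-H9b forms, so dihydrogen `[H][H]` leaves. What stays is `CC12[C-:9]=[O+:7]C(C1)C2`, in which C9 has only two neighbours and is drawn with a negative formal charge, next to a positive one on O7. In the drawing O7-C9 rises to a double bond. The carbon skeleton and the methyl group are untouched.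

At the saddle point C9, H9a and H9b make up a three-membered ring of reacting atoms, and O7 stands outside that ring on the bond to C9. The saddle point and the minima on both sides of it were optimised at B3LYP-D3(BJ)/def2-SVP in the gas phase; each other level named below is a single point on those structures.

For somebody who only wants to use such a result, two questions remain. How high is the climb to pull two hydrogens off one carbon beside oxygen? And how does the number depend on the level that is asked for it?

A word on conventions comes before any energy: what follows is electronic energy at B3LYP-D3(BJ)/def2-SVP in the gas phase wherever nothing else is named, with each barrier counted from the minimum at the reactant end of the path.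

The shifts come before the barriers, starting with the level closest in name to the geometry's own. According to the calculation, in electronic energy in the gas phase, the change from B3LYP-D3(BJ)/def2-SVP to B3LYP/def2-SVP//B3LYP-D3(BJ)/def2-SVP moves the barrier, counted from the minimum at the reactant end of the path, by 0.7 kcal/mol, which counts as about the same. Next in line is a level with another name and another basis set: in electronic energy in the gas phase, the change from B3LYP-D3(BJ)/def2-SVP to M06-2X/def2-TZVP//B3LYP-D3(BJ)/def2-SVP raises the barrier, counted from the minimum at the reactant end of the path, by 7.3 kcal/mol. For the remaining level, in electronic energy in the gas phase, the change from B3LYP-D3(BJ)/def2-SVP to ωB97M-V/def2-TZVP//B3LYP-D3(BJ)/def2-SVP raises the barrier, counted from the minimum at the reactant end of the path, by 4.3 kcal/mol.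

Now the barriers themselves, in the same order of levels. For the loss of dihydrogen from C9, the barrier in electronic energy above the minimum at the reactant end of the path in the gas phase, always with the saddle point and the minima on both sides as optimised at B3LYP-D3(BJ)/def2-SVP, comes to 88.1 kcal/mol at B3LYP-D3(BJ)/def2-SVP, 88.8 kcal/mol at B3LYP/def2-SVP, 95.4 kcal/mol at M06-2X/def2-TZVP and 92.4 kcal/mol at ωB97M-V/def2-TZVP.

What does the product side cost? At the geometry's own level the computed result is a reaction energy in electronic energy between the minima at the two ends of the path at B3LYP-D3(BJ)/def2-SVP in the gas phase that comes to 74.8 kcal/mol. The single points then yield a reaction energy in electronic energy between the minima at the two ends of the path at B3LYP/def2-SVP//B3LYP-D3(BJ)/def2-SVP in the gas phase that comes to 74.2 kcal/mol. After that stands a reaction energy in electronic energy between the minima at the two ends of the path at M06-2X/def2-TZVP//B3LYP-D3(BJ)/def2-SVP in the gas phase that comes to 74.2 kcal/mol. The list closes with a reaction energy in electronic energy between the minima at the two ends of the path at ωB97M-V/def2-TZVP//B3LYP-D3(BJ)/def2-SVP in the gas phase that comes to 72.2 kcal/mol.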